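`Cc1ccc(OC[C@H]2O[C@@H](n3cc(Cn4ccc5c4ncn[c:1]5[Cl:2])nn3)C[C@@H]2Oc2ccc(C)cc2)cc1.Fc1cc[c:4]([O-:3])cc1`

Question: how far have the two bonds at C1 changed at the transition state of `Cc1ccc(OC[C@H]2O[C@@H](n3cc(Cn4ccc5c4ncn[c:1]5[Cl:2])nn3)C[C@@H]2Oc2ccc(C)cc2)cc1.Fc1cc[c:4]([O-:3])cc1>>Cc1ccc(OC[C@H]2O[C@@H](n3cc(Cn4ccc5c4ncn[c:1]5[O:3][c:4]4ccc(F)cc4)nn3)C[C@@H]2Oc2ccc(C)cc2)cc1.[Cl-:2]`, and how high is the barrier?

The step is an attack of an anionic nucleophile on an aromatic carbon that carries a halogen. Two bonds are drawn as changing: C1-O3 forms and C1-Cl2 breaks. The substrate holds a fused pair of rings, one of six atoms with two nitrogens and one of five atoms with one nitrogen. The nitrogen of the five-atom ring carries a methylene group, which links the pair to the rest of the substrate. In the ring with two nitrogens, C1 stands between a ring nitrogen and a fusion carbon and bears Cl2. In the 4-fluorophenoxide, O3 carries the negative charge and is bonded to C4, the ring carbon opposite the fluorine.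

What are the distances at C1? The reactant has C1-Cl2 at 1.73 Å at the path's start. The saddle point shows 1.95 Å for C1-O3 and 1.77 Å for C1-Cl2 in the transition structure. The product has C1-O3 at 1.36 Å in the path's last minimum.

How much bonding do the saddle-point distances carry? Throughout, GFN2-xTB supplied charges and Wiberg bond orders. The calculation returns C1-O3 with a bond order of 0.34 in the transition structure and C1-Cl2 with a bond order of 0.91. And what of the bond between O3 and its ring carbon? The same structure has C4-O3 with a bond order of 1.25.

Which partner gives electrons? The 4-fluorophenoxide has given up charge at the transition state, and the substrate has taken up charge at the transition state.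

Now the energies. A neural network potential named OrbMol v2 produced the energies and coordinates. Here the measure is gas-phase electronic energy, from the partners' complex, where nothing else is named. How large is the barrier? This step has a barrier that comes to 5.7 kcal/mol. And where does the step finish? It closes with a reaction energy that comes to -42.4 kcal/mol from the first minimum to the last, with the products together as one complex. The path was traced from one initial conformer. The potential was built to copy ωB97M-V in def2-TZVPD. A shift fitted to DFT on like steps lowered the energy of the saddle point by three tenths of a kcal/mol.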